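Two sulfur compounds stand side by side: `C[S@@:2]([S:9][CH3:8])=[O:5]` and `Brc1ccc([S@:2]([S:9][CH3:8])=[O:5])cc1`. In each, S2 carries the oxygen O5 and is bonded to S9, and S9 carries a methyl group whose carbon C8 bears H8. Only the group on S2 differs: a methyl group in one, a 4-bromophenyl group in the other. These are the methyl member and the 4-bromophenyl member. The varied group stands directly on a reacting atom: S2 is one end of the S9-S2 bond, which breaks.

Which bonds change? The reaction as drawn for the methyl member is `C[S@@:2]([S:9][CH3:8])=[O:5]>>[CH2:8]=[S:9].C[S:2][OH:5]`. The 4-bromophenyl member carries the same labels on its reacting atoms. H8 leaves C8 and O5 takes it up, so the H8-O5 bond forms while H8-C8 and S9-S2 break. C8-S9 rises to a double bond, and S2-O5 drops to a single bond. In the methyl member, the reacting atoms form a ring of five atoms at the transition state.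

What should the change on S2 do? The forecaster reasoned that the 4-bromophenyl group would pull electron density away from S2 and loosen the S9-S2 bond. It expected the methyl group to strengthen that bond. The forecaster thought a less basic O5 would count against the 4-bromophenyl member. It judged that the breaking of S9-S2 should weigh more than the proton transfer. The forecaster concluded that the 4-bromophenyl member would have the lower barrier. It guessed a size for the gap as well.

Unless something else is named, an energy here is an electronic energy at ωB97M-V/def2-TZVP on geometries from B3LYP-D3(BJ)/def2-SVP in the gas phase and a barrier is counted from the reactant at its lowest located minimum. The blind forecast that the 4-bromophenyl member would have the lower barrier does not hold: the barrier in electronic energy above the reactant at its lowest located minimum at ωB97M-V/def2-TZVP//B3LYP-D3(BJ)/def2-SVP in the gas phase for the methyl member, 28.3 kcal/mol, is lower than that for the 4-bromophenyl member, 29.9 kcal/mol. On the size of the gap, the blind forecast of 1.5 kcal/mol for the gap by which the 4-bromophenyl member would lie below the other, both barriers taken in electronic energy above the reactant at its lowest located minimum at ωB97M-V/def2-TZVP//B3LYP-D3(BJ)/def2-SVP in the gas phase, came out 3.1 kcal/mol too large.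

Read from one member to the other, the barrier in electronic energy above the reactant at its lowest located minimum at ωB97M-V/def2-TZVP//B3LYP-D3(BJ)/def2-SVP in the gas phase of the methyl member lies 1.6 kcal/mol below that of the 4-bromophenyl member.

What does each transition state look like? By bond order is meant the Wiberg bond order in the IAO basis, by charge the IAO charge, at B3LYP-D3(BJ)/def2-SVP. The varied group stands on S2, and the bond to ask about is S9-S2. How does it stand beside H8-O5? At the transition state of the methyl member, H8-O5 and S9-S2 are about equally far along. And H8, between C8 and O5? At the transition state of the methyl member, H8-C8 and H8-O5 are about equally far along. The same question for the 4-bromophenyl member takes in all three bonds. At the transition state of the 4-bromophenyl member, H8-O5, H8-C8 and S9-S2 are about equally far along. And where on the path does the saddle point lie? The transition state is central in both members.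

What sits on S2 itself? The saddle points show S2 with a charge of 0.68 e at the transition state of the methyl member and S2 with a charge of 0.70 e at the transition state of the 4-bromophenyl member.

Next come the other reacting atoms and the evenness of the bond changes. The two members are about the same in the mean share of their change in bond order that the three forming and breaking bonds have made, the charge on H8, the charge on C8, the charge on S9, the charge on O5 and the synchronicity, all at the transition state.

Where does the step end? The reaction energy in electronic energy between the separate, relaxed molecules of the two sides at ωB97M-V/def2-TZVP//B3LYP-D3(BJ)/def2-SVP in the gas phase for the 4-bromophenyl member, 26.1 kcal/mol, and that for the methyl member, 26.2 kcal/mol, are about the same.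

How far does the difference between the members hang on the method? The barrier in electronic energy above the reactant at its lowest located minimum at B3LYP-D3(BJ)/def2-SVP in the gas phase for the 4-bromophenyl member, 18.3 kcal/mol, is higher than that for the methyl member, 17.1 kcal/mol.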